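Two molecules stand at the start of both paths. `CC(=O)/[CH:4]=[N+:7](/C)[O-:1]` has an acetyl group on C4, a double bond between C4 and N7, a methyl group on N7, and O1 on N7, with a negative formal charge on O1 and a positive one on N7. `CCC[C:6]#[C:2]C` has a triple bond between C6, which bears a propyl chain, and C2, which bears a methyl group.

The atoms O1, N7 and C4 form a chain whose two ends can each bond to one carbon of the triple bond, and a ring of five atoms closes: O1, N7, C4 and the two alkyne carbons. The fork lies in which carbon goes to which end. On path 2, C4-C6 forms and O1-C2 forms, as drawn in `CC(=O)/[CH:4]=[N+:7](/C)[O-:1].CCC[C:6]#[C:2]C>>CCC[C:6]1=[C:2](C)[O:1][N:7](C)[C@@H:4]1C(C)=O`. On path 1 the pairing is crossed: C4-C2 forms and O1-C6 forms, as drawn in `CC(=O)/[CH:4]=[N+:7](/C)[O-:1].CCC[C:6]#[C:2]C>>CCC[C:6]1=[C:2](C)[C@H:4](C(C)=O)[N:7](C)[O:1]1`. In both products C4-N7 drops to a single bond, and the ring keeps a double bond between C6 and C2.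

Three things are open. How far has each new bond come at each transition state? How high is each barrier? Do the two paths differ at all in what the calculation finds?

Take the bonds of path 2. Bond orders are Wiberg bond orders in the IAO basis and charges are IAO charges, at B3LYP-D3(BJ)/def2-SVP. The optimised transition state of path 2 has the reacting atoms in a ring of five atoms, s-trans at the carbonyl group on C4, and at the transition state of path 2, C4-C6 and O1-C2 are about equally far along. Path 1 has its reacting atoms in a ring of five atoms as well, again s-trans. There, too, the two new bonds can be compared: at the transition state of path 1, C4-C2 and O1-C6 are about equally far along. And where do these saddle points stand along the path? In the calculation, the transition state is early in both paths.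

Now the energies. Unless something else is named, an energy here is an electronic energy at ωB97M-V/def2-TZVP on geometries from B3LYP-D3(BJ)/def2-SVP in the gas phase and a barrier is counted from the separated molecules. How high are the two barriers? The barrier in electronic energy above the separated molecules at ωB97M-V/def2-TZVP//B3LYP-D3(BJ)/def2-SVP in the gas phase on path 1, 12.3 kcal/mol, and that on path 2, 12.0 kcal/mol, are about the same. Set side by side, the barrier in electronic energy above the separated molecules at ωB97M-V/def2-TZVP//B3LYP-D3(BJ)/def2-SVP in the gas phase of path 2 and that of path 1 lie 0.3 kcal/mol apart, which counts as about the same. That leaves the verdict: path 2 and path 1 lie too close to name a winner.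

What of the two ring products, which differ in the place of the propyl chain and the methyl group? The reaction energy in electronic energy between the separate, relaxed molecules of the two sides at ωB97M-V/def2-TZVP//B3LYP-D3(BJ)/def2-SVP in the gas phase on path 1, -50.7 kcal/mol, and that on path 2, -51.0 kcal/mol, are about the same.

What sets the two transition states apart? The two paths are about the same in the mean share of their change in bond order that the two forming bonds have made, the charge on C4, the charge on O1 and the synchronicity, all at the transition state. What differs between them is the role of each carbon of the triple bond. On path 2, the carbon that meets C4 is C6, and the one that meets O1 is C2. The saddle point of path 2 shows -0.10 e on C6 at the transition state of path 2 and 0.02 e on C2. On path 1 the roles are exchanged: C2 meets C4, and C6 meets O1. The saddle point of path 1 shows -0.09 e on C2 at the transition state of path 1 and 0.01 e on C6.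

How do the two barriers read with the method that gave the geometries? The barrier in electronic energy above the separated molecules at B3LYP-D3(BJ)/def2-SVP in the gas phase on path 1, 8.3 kcal/mol, and that on path 2, 7.7 kcal/mol, are about the same.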